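A: The forecaster could see the structures, the bonds that change, the level and the medium. It could see no number of the calculation. The drawing in front of it was this: `C(CCCCCC)C(=O)[C@@H](/[CH:10]=[N:6]\c1ccc(F)cc1)C.[N:11]1([C:7]2CCOC[CH:8]=2)[C@H]([C:5](=O)[OH:2])CCC1>>[C@@H]([C@@H:10]([C@@H:8]1COCC/[C:7]1=[N+:11]1\[C@H]([C:5]([O-:2])=O)CCC1)[NH:6]c1ccc(F)cc1)(C(CCCCCCC)=O)C`

The drawing shows an addition of a proline enamine to an imine.

B: Read the drawing for me. What is bonded to what on each side?

A: The substrate has C10 double-bonded to N6, and N6 bears the fluorophenyl ring. The pyranone proline enamine has C7 double-bonded to C8, with N11 of the proline ring on C7, and its carboxylic acid holds H2 on O2. In the product C10 and C8 are bonded and the former H2 sits on N6. There C10-N6 and C7-C8 have dropped to single bonds, N11 is double-bonded to C7 and carries a formal positive charge, and O2 carries a formal negative charge. So C10-C8 forms, N6-H2 forms and H2-O2 breaks.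

B: What did the forecaster make of that?

A: It reasoned that the acid would hand its proton to N6 while C8 attacked C10. The forecaster reasoned that charge could develop only if the proton moved along with the forming carbon-carbon bond. It expected the proton to be roughly shared, slightly closer to O2 than to N6.

B: And the two carbons?

A: The forecaster expected the forming C10-C8 bond to be fairly advanced as well.

B: What about the height of the barrier?

A: The forecaster pictured the two molecules bound to each other below the separated partners. It expected the climb from that bound pair to nearly cancel this gain.

B: Then let us have the calculation.

A: The origin of the energies and coordinates is the neural network potential OrbMol v2. Throughout, the zero is the separate molecules, in gas-phase electronic energy, if nothing else is said.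

B: How high is the saddle point?

A: The two reactants face a 4.9 kcal/mol barrier. The blind forecast of 3.0 kcal/mol for the barrier came out 1.9 kcal/mol too low. The path started from a single starting conformer.

B: And the step as a whole?

A: The two sides differ by a reaction energy that comes to -14.5 kcal/mol between the separated, relaxed molecules of the two sides. For the bonds, GFN2-xTB yielded the Wiberg bond orders.

B: Take the carbon-carbon bond next. What are its lengths?

A: The product has C10-C8 of length 1.57 Å at the product end. The saddle point shows C10-C8 of length 2.23 Å in the transition structure. The guess of 2.05 Å for C10-C8 came out 0.18 Å too short.

B: What do the bond orders say about that same structure?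

A: The forming bond comes with C10-C8 with a bond order of 0.34. Around it the enamine and the imine show C7-C8 with a bond order of 1.37, N11-C7 with a bond order of 1.38 and C10-N6 with a bond order of 1.40. The acid and the nitrogen that takes its proton show N6-H2 with a bond order of 0.74, H2-O2 with a bond order of 0.15 and O2-C5 with a bond order of 1.41.

B: And the distances around the proton?

A: The acid of the reactant has an H2-O2 distance of 0.99 Å at the start of the path. On the nitrogen side the product has N6-H2 of length 1.02 Å in the path's last minimum. The saddle point has an N6-H2 separation of 1.07 Å in the transition structure, alongside an H2-O2 distance of 1.53 Å at the transition state. The forecast of 1.25 Å for H2-O2 came out 0.28 Å too short. The potential imitates ωB97M-V in def2-TZVPD. To match DFT on like steps, the energy of the saddle point was lowered by three tenths of a kcal/mol.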